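What has to be known can begin with the drawing: `O(c1ccc(cc1/[CH:9]=[N:11]/c1ccc(F)cc1)F)Cc1nnn(CC)c1.[C@@H]1([N:5](/[CH:4]=[CH:8]/C)CCC1)[C:1](=O)[OH:3]>>c1cc([NH:11][C@@H:9](c2cc(F)ccc2OCc2nnn(c2)CC)[C@@H:8](C)/[CH:4]=[N+:5]2/CCC[C@H]2[C:1]([O-:3])=O)ccc1F`. C9 carries an aryl ring bearing a fluorine and an ether arm to a triazole ring, and it is double-bonded to N11, which bears a fluorophenyl ring. C8 carries a methyl group and is double-bonded to C4. C4 is bonded to N5, the ring nitrogen of the proline unit. The ring carbon next to N5 bears the carboxylic acid group, and O3 of that group holds H3.

Setting the two sides against each other, C9-C8 forms, N11-H3 forms and H3-O3 breaks. C4-C8 turns into a single bond, N5-C4 rises to a double bond and C9-N11 drops to a single bond. In the product N5 carries a positive formal charge and O3 a negative one. As drawn, the step is an addition of a proline enamine to an imine.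

How high is the saddle point between these two pictures? Does one number answer that, whatever the kind of energy and wherever the count begins?

Before any number, the terms must be fixed: the measure is gas-phase electronic energy, from the separated molecules, except where stated. Both geometries and energies rest on the neural network potential OrbMol v2. For this step the calculation finds a 3.3 kcal/mol barrier above the separated molecules, in electronic energy. A single initial conformer stands behind the barrier.

Is that the barrier? A sceptic asks next what kind of energy stands behind it. The treatment of low modes after Grimme places the entropy of each vibration between that of a harmonic oscillator and that of a free rotor, the closer to the rotor the softer the vibration, while zero-point energy and enthalpy stay harmonic. Under that treatment the same saddle point carries a 21.0 kcal/mol barrier above the isolated molecules, in free energy (low modes treated after Grimme, 1 atm and 298 K). Stated as a shift, free energy in place of electronic energy raises the barrier measured from the separated molecules by 17.7 kcal/mol.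

Where, then, does the count begin? Two partners offer two zeros, and each number has to be tied to its own. The second zero gives a 16.5 kcal/mol barrier above the complex of the two partners, in electronic energy. The electronic barrier is 13.2 kcal/mol higher from the complex of the two partners than from the isolated molecules. In free energy the second zero gives an 18.2 kcal/mol barrier above the complex of the two partners, in free energy.

What remains is where the step leads. This step shows a reaction energy that comes to -3.7 kcal/mol between the minima at either end (counted from the reactants' complex, not from the separated molecules), in electronic energy. The potential stands in for ωB97M-V/def2-TZVPD. The energy of the saddle point was lowered by three tenths of a kcal/mol, a shift fitted to DFT on like steps.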